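You asked what it costs a ruthenium hydride complex to reduce an aryl ketone, and the answer starts with the groups beside the metal, drawn here with the ketone: `CC(C)c1cc([C:1](C)=[O:3])cc2c1CC[C@]2(C)O.[RuH:4]<-1<-2<-3<-4<-5<-6([N](CC[NH2:5]6)S(c6ccc(cc6)C)(=O)=O)<-[cH]6[c]5(C)[cH]1[c]4([cH]3[c]62C)C>>CC(C)c1cc([C@@H:1](C)[OH:3])cc2c1CC[C@]2(C)O.[Ru:4]1<-2<-3<-4<-5<-6(<-[cH]7[c]2(C)[cH]6[c]5([cH]3[c]47C)C)[N](CC[NH:5]1)S(c1ccc(C)cc1)(=O)=O`. The ligands on Ru4 at the start include mesitylene and a tosylated ethylenediamine. Ru4 also holds the hydride H4, N5 is the amine nitrogen carrying H5, and the sulfonyl group sits on the other nitrogen. On the ketone side, C1 carries O3, a methyl group and a benzene ring, and that ring bears an isopropyl group and a fused ring with a tertiary alcohol. The step is the reduction of a carbonyl group by a ruthenium hydride and the amine bound beside it. As the drawing has it, C1-H4 and O3-H5 form, and Ru4-H4 and N5-H5 break. A neural network potential named OrbMol v2 supplied both geometries and energies. The two drawn molecules make up one complex at the start and at the end.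

The forecaster was given the structures, the type of step, the method and a remark on the start, but no number. The forecaster pictured H4 pushed toward C1 while the acidic H5 reached O3 within one ring, with no full separation of charge. It reasoned that the sulfonyl group weakened the donation of its nitrogen and made H5 more acidic, while the electron-rich ring ligand kept the metal hydridic. It expected a carbon-hydrogen to pi attraction between the aromatic ring on C1 and the ring ligand to stabilise the saddle point and select the face of the carbonyl. It judged the ketone ordinary, with only mild donors, and took the start to be a hydrogen-bonded pre-complex, which left little association cost in the barrier. It reasoned that breaking conjugation at C1 cost something, though O3 was already accepting H5 in the transition structure. It expected an asynchronous transfer, hydride first and proton after, with H4 only partly shifted at the saddle point. For the finish, it reasoned that the metal lost its hydride and regained only partial compensation from nitrogen donation, leaving an amide held to the alcohol and a step slightly uphill.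

Now turn to the computed path, energy first and geometry after. OrbMol v2 was fitted to ωB97M-V/def2-TZVPD; a small network trained at that level on similar steps corrected its electronic energies. The electronic energies include no zero-point energy, and a hydrogen moves in this step. The scale is gas-phase electronic energy, from the starting form. The path climbs to a saddle point 20.5 kcal/mol above the start. Just one starting arrangement and conformer of the partners was followed. On the barrier the forecaster offered 9.0 kcal/mol, which is 11.5 kcal/mol too low. The end lies 8.2 kcal/mol above the start. For the end minus the start the forecast stood at 2.0 kcal/mol, 6.2 kcal/mol too low.

Next comes the geometry of the two travelling hydrogens. At the transition state the hydride lies nearer to carbon than to the metal but still bridges both, and the proton is on the move. For H4, compare its two partners. C1-H4 comes to 1.24 Å at the top, and Ru4-H4 is 1.96 Å at the top. On C1-H4 at the saddle the forecaster offered 1.50 Å, which is 0.26 Å too long. On Ru4-H4 in the transition structure the forecaster named 1.75 Å, which is 0.21 Å too short. Turn then to H5 on the nitrogen side. At the top N5-H5 stands at 1.12 Å, and O3-H5 is 1.42 Å at the top. The frame around these hydrogens comes next. O3-C1 stands at 1.32 Å at the top, and Ru4-N5 measures 2.09 Å at the top. Two angles describe the paths of the hydrogens between their partners. At the top the angle N5-H5-O3 comes to 164°, and at the top the angle Ru4-H4-C1 comes to 146°. Three notes complete the picture. The aromatic ring on C1 faces the ring ligand of Ru4, and the opposite arrangement was not computed. No bond lengths are given for the start and the end, as too few were checked. A stop on the way, at an ion pair in which only the hydride has moved, is not ruled out by this method, and it would mean a second saddle point.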